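`C[N+:8](=[CH2:4])[CH2-:3].Clc1ccccc1C[C:2]#[CH:1]`

I begin with the ring of five reacting atoms: N8, C4, C1, C2, C3, and back to N8. I write the step down so that I can walk round it: `C[N+:8](=[CH2:4])[CH2-:3].Clc1ccccc1C[C:2]#[CH:1]>>C[N:8]1[CH2:4][CH:1]=[C:2](Cc2ccccc2Cl)[CH2:3]1`. The step drawn here, read from left to right, is a 1,3-dipolar cycloaddition of an azomethine ylide to an alkyne.

I read the left side now. N8 carries a methyl group and is drawn with a plus sign. It is double-bonded to C4, a methylene carbon. It is single-bonded to C3, which is drawn with a minus sign. C1 is the terminal alkyne carbon and carries one hydrogen. C2 is the inner alkyne carbon. It carries a methylene group, and that group holds a benzene ring with a chlorine on the neighbouring ring carbon.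

Now the right side. N8 keeps its methyl group, C1 keeps its hydrogen, and C2 keeps its substituent. Each end of the ylide meets one alkyne carbon: C4 goes to C1, and C3 goes to C2. So two bonds form, C4-C1 and C3-C2. C4-N8 drops to a single bond. C1-C2 is drawn triple on the left and double on the right. N8 ends with neither sign.

That is all the drawing gives me. It leaves two things open: where the transition state lies, and in what order the new bonds close.

I fix my terms now: unless something else is named, barriers are counted from the complex of the two partners and given in electronic energy, in the gas phase, at B3LYP-D3(BJ)/def2-SVP. Also, by bond order is meant the Wiberg bond order in the IAO basis, by charge the IAO charge.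

I look at the pairs C4-C1 and C3-C2. 1% of the way along the stretch of the path in which the bonds change, the electronic energy at B3LYP-D3(BJ)/def2-SVP in the gas phase lies 2.0 kcal/mol above the complex of the two partners; C4-C1 measures 2.85 Å (bond order 0.07), C3-C2 measures 2.85 Å (0.06).

Where does the transition state lie? 27% of the stretch of the path in which the bonds change lies before the transition state. And how far have the forming bonds come there? The two forming bonds have made 17% of their change in bond order at the transition state, on average: by that measure (under 40% early, over 60% late) it is early; where it lies on the way, in per cent of the stretch, is another measure.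

How high is that saddle point? The climb comes out as a barrier of 3.4 kcal/mol in electronic energy above the complex of the two partners at B3LYP-D3(BJ)/def2-SVP in the gas phase. Beside it stands a barrier of 4.2 kcal/mol in electronic energy above the complex of the two partners at ωB97M-V/def2-TZVP//B3LYP-D3(BJ)/def2-SVP in the gas phase.

Does one of C4-C1 and C3-C2 stand ahead at the transition state? C4-C1 and C3-C2 are about equally far along at the transition state. Do they change one after the other along the path? Along the path C4-C1 and C3-C2 change together.

Back to C4-C1 and C3-C2. 49% of the way along the stretch of the path in which the bonds change, the electronic energy at B3LYP-D3(BJ)/def2-SVP in the gas phase lies 2.3 kcal/mol below the complex of the two partners; C4-C1 measures 2.27 Å (bond order 0.47), C3-C2 measures 2.25 Å (0.45).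

The point at 49% of that stretch is not the path's end: its energy stands 76.5 kcal/mol above the minimum at the product end of the path. The step has a -78.8 kcal/mol reaction energy in electronic energy between the minima at the two ends of the path at B3LYP-D3(BJ)/def2-SVP in the gas phase.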